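The forecaster reasoned that the two ring nitrogens beside the chlorine-bearing carbon made that carbon strongly electrophilic. It reasoned that those nitrogens could carry the negative charge that built up in the ring.

What is the step as drawn? It is `c1c(Cl)ccc2c(NCCCN(c3n[c:1](nc(C)c3)[Cl:5])Cc3occc3)ccnc21.C[S-:7]>>C[S:7][c:1]1nc(cc(C)n1)N(CCCNc1c2c(ncc1)cc(Cl)cc2)Cc1ccco1.[Cl-:5]`.

In kind, the step is an attack by an anionic nucleophile on a halogen-bearing aromatic carbon.

In the drawing, the sulfur S7 of the methanethiolate bonds to C1, the ring carbon between the two nitrogens, and Cl5 leaves as chloride. C1-S7 forms and C1-Cl5 breaks. The same ring carries a methyl group and a tertiary amino group, and one arm of that amino group is a three-carbon chain ending in a secondary amine.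

How high should the barrier be? The forecaster reasoned that the tertiary amino group and the methyl group would donate electron density into the ring. Such a ring should accept charge less readily, and that should raise the barrier. The forecaster also argued that in the gas phase the anion could bind to the hydrogen of the secondary amine in the linker. That binding would have to be partly given up when the anion moved to C1. The forecaster concluded that both effects should push the barrier upward.

What should the two changing bonds look like at the saddle point? The forecaster reasoned that a thiolate was a weaker nucleophile than an oxygen anion. It reasoned that a ring resisting charge would call for substantial sulfur bonding before chloride had left. The bond to sulfur should then be moderately longer than its final length. The bond to chlorine should be stretched beyond its length in the reactant, with a moderately advanced but incomplete departure.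

How high is the barrier in the calculation? For what follows, the scale is gas-phase electronic energy, from the complex of the two partners.

Behind the geometries and energies stands a neural network potential, OrbMol v2.

The calculation returns a barrier that comes to 22.2 kcal/mol. The blind forecast of 16.0 kcal/mol for the barrier lay 6.2 kcal/mol too low. The step as a whole has a reaction energy of -38.5 kcal/mol from start to end of the path, with the products still together as one complex. Just one starting conformer and arrangement of the partners was followed.

What do the two changing bonds look like at the transition state? GFN2-xTB provided charges and Wiberg bond orders. The optimised structure has a C1-S7 bond order of 0.30 in the transition state beside a C1-Cl5 bond order of 0.93.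

Now the bond to sulfur. The product has C1-S7 at 1.76 Å at the end of the path. The saddle point shows C1-S7 of length 2.57 Å in the transition structure; the forecast of 2.20 Å for C1-S7 lay 0.37 Å too short.

Then the bond to chlorine. The reactant has C1-Cl5 measuring 1.76 Å at the start of the path. The saddle point shows a C1-Cl5 separation of 1.76 Å at the transition state. The guess of 2.02 Å for C1-Cl5 proved 0.26 Å too long. The potential was built to copy ωB97M-V with def2-TZVPD. To agree with DFT on steps of this kind, the energy of the saddle point was lowered by three tenths of a kcal/mol.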